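The propanoyl member is drawn as `CCC(=O)c1cccc[c:2]1[O:8]/[C:5](C)=[N:4]/C>>CCC(=O)c1cccc[c:2]1[N:4](C)[C:5](C)=[O:8]`, and the fluoro member as `C/[N:4]=[C:5](\C)[O:8][c:2]1ccccc1F>>C[N:4]([C:5](C)=[O:8])[c:2]1ccccc1F`.

Read from left to right, both reactions drawn here are of one class: each is a Chapman rearrangement.

The two structures differ in one group, the substituent on the ring carbon bonded to C2: a propanoyl group in the propanoyl member and a fluorine atom in the fluoro member. This group therefore stands next to C2, on a ring carbon that neither gains nor loses a bond in the drawn reaction; the reacting atoms themselves carry no varied group. Each reactant is an aryl imidate. The benzene ring is bonded through C2 to O8, and O8 is bonded to C5. C5 carries a methyl group and is double-bonded to N4, which carries a second methyl group. In the same step, C2-N4 forms and C2-O8 breaks, which transfers the ring from oxygen to nitrogen. The link between C5 and its two heteroatoms remains: O8-C5 rises to a double bond and C5-N4 drops to a single bond. Each product is a tertiary amide in which N4 carries the aryl ring, a methyl group and an acetyl group whose carbonyl is C5 and O8. The propanoyl member's product has its ketone on the ring carbon next to C2, and the fluoro member's product has its fluorine atom at that position.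

The numbers compared are barriers at B3LYP-D3(BJ)/def2-SVP in the gas phase; at 1.0 kcal/mol or less a gap counts as too close to call; both kinds of energy are asked on one set of geometries, optimised at B3LYP-D3(BJ)/def2-SVP, with the harmonic frequencies from there; a barrier means, for both members, the height above the reactant at its lowest located minimum; a zero-point-corrected energy holds the electronic energy and the zero-point energy of the harmonic vibrations.

In electronic energy the barrier is 33.7 kcal/mol for the propanoyl member and 40.7 kcal/mol for the fluoro member; the propanoyl member's is the lower by 7.0 kcal/mol.

For the propanoyl member the barrier in the zero-point-corrected energy is 33.0 kcal/mol, for the fluoro member it is 39.2 kcal/mol: the propanoyl member has the lower one, by 6.2 kcal/mol.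

Between electronic energy and the zero-point-corrected energy the two barriers move by -0.7 kcal/mol (the propanoyl member) and -1.5 kcal/mol (the fluoro member); with its sign, as the fluoro member's barrier less the propanoyl member's, the gap reads +7.0 kcal/mol and then +6.2 kcal/mol: a move of 0.8 kcal/mol.

Among 178 counted pairs that 132 reactions of the class form, the same change of the kind of energy moves a barrier by 1.6 kcal/mol in the median and a pair's gap by 0.2 kcal/mol, sizes without sign; eight of ten gaps move by 0.3 kcal/mol or less; 99 of the pairs have a gap that is called in electronic energy: in the zero-point-corrected energy the order is kept in 86 of these, turned round in none and too close to call in 13; the count holds this pair too.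

Turning to a further pair of the class, carry the gap over from electronic energy to the zero-point-corrected energy unchanged and allow 0.3 kcal/mol, which covers eight cases of ten; the barriers themselves move at least twice as far: 1.6 kcal/mol in the median against 0.2 kcal/mol; what is counted is how the change of the kind of energy carries through a pair, not the error of the harmonic treatment.

Here the gap moves by 0.8 kcal/mol and so lies beyond the 0.3 kcal/mol that eight of ten keep; the propanoyl member has the lower barrier in electronic energy and in the zero-point-corrected energy alike: the order holds.

How often such an estimate holds was counted on some computed cases of the class; for further cases it may hold less often.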